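`C[C:9]1=[C:1](Oc2ccccc2)[CH2:6]C[CH2:8]1`

The reactant is a five-membered, all-carbon ring with one double bond, between C1 and C9. C1 carries a phenoxy group through its oxygen, and C9 carries a methyl group. Beside these two doubly bonded carbons stand C6, joined to C1, and C8, joined to C9. H6 sits on C6, H8 sits on C8, and an unlabelled methylene carbon of the ring lies between C6 and C8. The reaction as drawn is `C[C:9]1=[C:1](Oc2ccccc2)[CH2:6]C[CH2:8]1>>C[C:9]1=[CH:8]C[CH:6]=[C:1]1Oc1ccccc1.[H][H]`. As drawn, from left to right, this step is a loss of dihydrogen from a five-membered ring (a 1,4-elimination across the ring).

Read from the two sides, H6-C6 and C8-H8 break and H6-H8 forms. C6-C1 rises to a double bond, C9-C8 rises to a double bond, and C1-C9 drops to a single bond. The product ring therefore carries two double bonds, with the methylene carbon still between C6 and C8, and the phenoxy and methyl groups stay on C1 and C9.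

The saddle point of this step and the minima on both sides were optimised at B3LYP-D3(BJ)/def2-SVP, and every other level named here is a single point on those geometries. The structures leave three questions open. How high is the saddle point above the reactant? How much does that barrier differ from one level to the next? And how much does the energy of the whole step differ? What follows is electronic energy at B3LYP-D3(BJ)/def2-SVP in the gas phase, with each barrier counted from the reactant at its lowest located minimum, wherever nothing else is named.

The account that comes now describes this one saddle point and names no level as the right one. Three further levels stand beside the geometry's own, and the shift at each comes before any barrier itself. Two of the three share one functional and differ in basis set, and they come first. With B3LYP-D3(BJ)/def2-SVP as the reference, M06-2X/6-31G(d)//B3LYP-D3(BJ)/def2-SVP gives a barrier, counted from the reactant at its lowest located minimum, that is 7.0 kcal/mol higher, in electronic energy in the gas phase. The second basis set comes next, on the same geometries. With B3LYP-D3(BJ)/def2-SVP as the reference, M06-2X/6-311+G(d,p)//B3LYP-D3(BJ)/def2-SVP gives a barrier, counted from the reactant at its lowest located minimum, that is 5.4 kcal/mol higher, in electronic energy in the gas phase. The remaining level brings in another functional with that second basis set. With B3LYP-D3(BJ)/def2-SVP as the reference, ωB97X-D/6-311+G(d,p)//B3LYP-D3(BJ)/def2-SVP gives a barrier, counted from the reactant at its lowest located minimum, that is 5.9 kcal/mol higher, in electronic energy in the gas phase.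

Now the barriers themselves, in the same order, beginning from the reference. The geometry's own level has a barrier that comes to 62.4 kcal/mol in electronic energy above the reactant at its lowest located minimum at B3LYP-D3(BJ)/def2-SVP in the gas phase. Next in the order stands a barrier that comes to 69.4 kcal/mol in electronic energy above the reactant at its lowest located minimum at M06-2X/6-31G(d)//B3LYP-D3(BJ)/def2-SVP in the gas phase. The calculation then has a barrier that comes to 67.8 kcal/mol in electronic energy above the reactant at its lowest located minimum at M06-2X/6-311+G(d,p)//B3LYP-D3(BJ)/def2-SVP in the gas phase. The last of the three single points carries a barrier that comes to 68.3 kcal/mol in electronic energy above the reactant at its lowest located minimum at ωB97X-D/6-311+G(d,p)//B3LYP-D3(BJ)/def2-SVP in the gas phase.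

What of the two ends of the step, the reactant against the separated products? The saddle point plays no part in this comparison, and the levels keep their order. The reference level has a reaction energy that comes to 33.5 kcal/mol in electronic energy between the separate, relaxed molecules of the two sides at B3LYP-D3(BJ)/def2-SVP in the gas phase. Next stands a reaction energy that comes to 36.2 kcal/mol in electronic energy between the separate, relaxed molecules of the two sides at M06-2X/6-31G(d)//B3LYP-D3(BJ)/def2-SVP in the gas phase. After it comes a reaction energy that comes to 33.2 kcal/mol in electronic energy between the separate, relaxed molecules of the two sides at M06-2X/6-311+G(d,p)//B3LYP-D3(BJ)/def2-SVP in the gas phase. The account closes with a reaction energy that comes to 35.4 kcal/mol in electronic energy between the separate, relaxed molecules of the two sides at ωB97X-D/6-311+G(d,p)//B3LYP-D3(BJ)/def2-SVP in the gas phase.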